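`CC/C=[C:8](/[NH+:5]1CCCC1)[O-:6].[OH2:7]`

Student: How does one water molecule move a proton from N5 to O6?

Tutor: Start with the bonds that have to be made and broken in `CC/C=[C:8](/[NH+:5]1CCCC1)[O-:6].[OH2:7]>>CC/C=[C:8](/[N:5]1CCCC1)[OH:6].[OH2:7]`: H5-O7 and O6-H7 form, while H5-N5 and O7-H7 break. The step drawn here, read from left to right, is a proton transfer step of an addition of a nitrogen nucleophile to a heterocumulene (the proton moves in the zwitterion over one relay molecule).

Read the left side slowly. N5 sits in a five-membered ring with four carbons, carries H5 and a formal positive charge, and is joined to C8. O6 is joined to the same C8 and carries a formal negative charge. C8 is doubly bonded to a carbon that bears an ethyl group. The partner is a plain water molecule: O7 with H7 and one further hydrogen.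

Now the right side. N5 no longer carries H5 and stands neutral, O6 holds the former H7 and stands neutral as a hydroxyl group, and O7 holds the former H5. So the hydrogen that reaches O6 differs from the hydrogen that leaves N5: O7 gives away H7, takes up H5, and comes out as water again.

The drawing leaves open how these four changes are spaced along the path. Two conventions come with the numbers. The setting, unless another is named: electronic energy, B3LYP-D3(BJ)/ma-def2-SVP (with p functions on hydrogen), a conductor-like polarizable continuum model of water, with a barrier measured from the complex of the two partners; the geometries were optimised in that medium too. The charges are IAO charges and the bond orders are of Wiberg's kind, in the IAO basis.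

Take H5 and H7 and read off each one's two distances. At 2% of the stretch of the path in which the bonds change, the electronic energy at B3LYP-D3(BJ)/ma-def2-SVP (with p functions on hydrogen) in a conductor-like polarizable continuum model of water is 0.9 kcal/mol above the complex of the two partners, with H5-O7 at 1.70 Å (bond order 0.12), O6-H7 at 1.58 Å (0.18), H5-N5 at 1.05 Å (0.76), O7-H7 at 1.01 Å (0.69).

Where does the transition state lie? The transition state comes at 42% of the stretch of the path in which the bonds change. Look again at H5 and H7 at that saddle point. At 42% of the stretch of the path in which the bonds change, the electronic energy at B3LYP-D3(BJ)/ma-def2-SVP (with p functions on hydrogen) in a conductor-like polarizable continuum model of water is 7.3 kcal/mol above the complex of the two partners, with H5-O7 at 1.43 Å (bond order 0.28), O6-H7 at 1.08 Å (0.57), H5-N5 at 1.14 Å (0.61), O7-H7 at 1.40 Å (0.31). How is that position graded? Early or late is judged here by the bond orders: on average the four forming and breaking bonds have come 48% of their way at the transition state (early under 40%, late over 60%), which makes it central; the place on the way, in per cent of the stretch, is a second measure.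

How high is that saddle point? The calculation gives a barrier that comes to 7.3 kcal/mol above the complex of the two partners, in electronic energy at B3LYP-D3(BJ)/ma-def2-SVP (with p functions on hydrogen) in a conductor-like polarizable continuum model of water. Beside it stands a barrier that comes to 8.6 kcal/mol above the complex of the two partners, in electronic energy at ωB97M-V/def2-TZVP//B3LYP-D3(BJ)/ma-def2-SVP (with p functions on hydrogen) in a conductor-like polarizable continuum model of water.

Do the four bonds change together or one after the other? Along the path O7-H7 changes before H5-N5, and along the path H5-O7 lags behind O6-H7. The path has a single stage.

Now read H5 and H7 once more, on the other side of the saddle point. At 77% of the stretch of the path in which the bonds change, the electronic energy at B3LYP-D3(BJ)/ma-def2-SVP (with p functions on hydrogen) in a conductor-like polarizable continuum model of water is 0.2 kcal/mol above the complex of the two partners, with H5-O7 at 1.01 Å (bond order 0.69), O6-H7 at 0.99 Å (0.72), H5-N5 at 1.66 Å (0.19), O7-H7 at 1.65 Å (0.15).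

The path goes on beyond the point at 77% of that stretch: the energy there is still 3.6 kcal/mol above the minimum at the product end of the path. The step as a whole has a reaction energy of -3.4 kcal/mol between the minima at the two ends of the path, in electronic energy at B3LYP-D3(BJ)/ma-def2-SVP (with p functions on hydrogen) in a conductor-like polarizable continuum model of water.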